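`[CH:4]#[N+:8][S-:2].c1csc([CH:7]=[O:6])c1>>c1csc([C@H:7]2[S:2][N:8]=[CH:4][O:6]2)c1`

`C[C:4]#[N+:8][S-:2].c1csc([CH:7]=[O:6])c1>>C[C:4]1=[N:8][S:2][C@H:7](c2cccs2)[O:6]1`

The two reactions shown share their class: either one, taken from left to right as drawn, is a 1,3-dipolar cycloaddition of a nitrile sulfide to a carbonyl group.

Both the hydrogen member and the methyl member have the same aldehyde on the left-hand side, a thiophene ring bearing a carbonyl group that consists of O6 and C7. The other molecule is a nitrile sulfide, with the atoms C4, N8 and S2 in a row, a triple bond C4-N8, a formal positive charge on N8 and a formal negative charge on S2. The right-hand side of each reaction is one molecule with a five-membered ring. That ring runs from C7 through S2, N8, C4 and O6 back to C7, and the molecule carries no formal charges. Two bonds form: C4-O6 and S2-C7. The double bond O6-C7 drops to a single bond, and the triple bond C4-N8 stands as a double bond on the right-hand side. The one group changed is the substituent on C4: the hydrogen member has a hydrogen atom there, the methyl member a methyl group. C4 is itself an atom whose bonds change: the group sits directly on such an atom, on the left-hand side at the end of the nitrile sulfide and on the right-hand side on the ring atom bonded to O6 and N8.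

Structures are not part of the comparison: reactants and products are those of B3LYP-D3(BJ)/def2-SVP, and so are the harmonic frequencies; one definition serves both members: right-hand side less left-hand side, taken between the separate, relaxed molecules of the two sides; reaction energies are ranked with their signs, the more negative being the lower, and not ranked at 1.0 kcal/mol or less apart; only the kind of energy changes; level and medium stay B3LYP-D3(BJ)/def2-SVP and the gas phase; each free energy is that of ideal gases at 1 atm and 298.15 K; where two molecules become one, the free motion of two is traded for vibration in one, and the entropy so lost puts the reaction energy in free energy above the electronic one.

In electronic energy the hydrogen member shows a reaction energy of -29.9 kcal/mol, the methyl member one of -28.3 kcal/mol: the hydrogen member is lower in reaction energy by 1.6 kcal/mol.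

Taken in free energy, the reaction energy is -14.5 kcal/mol in the hydrogen member's case and -13.1 kcal/mol in the methyl member's: a difference of 1.4 kcal/mol, and the hydrogen member lies lower.

The difference, the methyl member's reaction energy less the hydrogen member's, is what a formal exchange would cost or give: the methyl member's reaction forwards together with the hydrogen member's backwards.

From electronic energy to free energy, +15.4 kcal/mol is the shift of the hydrogen member's reaction energy and +15.2 kcal/mol that of the methyl member's; the difference between the two changes by 0.2 kcal/mol, from +1.6 kcal/mol to +1.4 kcal/mol.

Within the class (38 counted pairs from 36 reactions), a pair's difference changes by a median of 0.9 kcal/mol, against 16.7 kcal/mol for a reaction energy alone, both as sizes; in eight pairs out of ten the change is 1.1 kcal/mol or less; 31 pairs can be ranked in electronic energy, and in free energy the ranking is unchanged in 30, reversed in none and lost, as too close, in 1; this pair was itself counted.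

In the case of one more pair from this class, the difference in electronic energy serves as the estimate in free energy, to within 1.1 kcal/mol eight times out of ten; the ranking is kept in 30 of 31 ranked pairs; one reaction energy alone shifts by 16.7 kcal/mol in the median, at least double the 0.9 kcal/mol of a difference; what is measured is the change of the kind of energy, not the error of the harmonic treatment.

This pair: a change of 0.2 kcal/mol in the difference, within the 1.1 kcal/mol that covers eight pairs in ten; in electronic energy as in free energy, the lower reaction energy belongs to the hydrogen member.

How often such an estimate holds was counted on some computed cases of the class; for further cases it may hold less often.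

On the same geometries the more reliable ωB97M-V/def2-TZVP gives electronic reaction energies of -37.7 kcal/mol for the hydrogen member and -36.4 kcal/mol for the methyl member.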